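`CC(=O)/[CH:8]=[N+:2](/C)[O-:7].c1coc([C:5]#[CH:3])n1>>CC(=O)[C@@H:8]1[N:2](C)[O:7][C:5](c2ncco2)=[CH:3]1`

`CC(=O)/[CH:8]=[N+:2](/C)[O-:7].c1cc([C:5]#[CH:3])ccn1>>CC(=O)[C@H:8]1[N:2](C)[O:7][C:5](c2ccncc2)=[CH:3]1`

Each of the two reactions drawn here, read from left to right, is a 1,3-dipolar cycloaddition of a nitrone to an alkyne.

Apart from the hand drawn at C8 in the products, which is arbitrary because each reaction gives both mirror images, one thing separates the two drawings: the ring on the alkyne carbon C5. The oxazol-2-yl member has an oxazole there, a five-membered ring joined through the carbon between its oxygen and its nitrogen. The 4-pyridyl member has a pyridine, a six-membered ring joined through the carbon opposite its nitrogen. Either way the group sits directly on C5, an atom that takes on a new bond.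

Everything else is common to both members. The nitrone is the same molecule in each: C8 is double-bonded to N2, N2 bears a methyl group and a positive charge, O7 sits on N2 with a negative charge, and C8 carries an acetyl group and one hydrogen. Each alkyne is terminal: C3 carries a hydrogen and is triple-bonded to C5.

Two bonds form, C8-C3 and O7-C5. C8-N2 drops to a single bond, and C3-C5 goes from a triple bond to a double bond. Every atom of both partners stays in the product, and the charges on N2 and O7 are gone there. Each product is a five-membered ring of O7, N2, C8, C3 and C5. The acetyl group stands on C8, the methyl group on N2, and the oxazole or pyridine on C5, outside the new ring.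

The numbers compared are electronic energies in the gas phase; one set of geometries, from B3LYP-D3(BJ)/def2-SVP, serves both levels; either member's barrier starts from the separated molecules; two barriers that lie 1.0 kcal/mol or less apart count as too close to call.

The oxazol-2-yl member comes to a barrier of 14.1 kcal/mol at B3LYP/def2-SVP, the 4-pyridyl member to one of 15.6 kcal/mol, a gap of 1.5 kcal/mol with the oxazol-2-yl member as the lower.

At B3LYP-D3(BJ)/def2-SVP the calculation gives 6.7 kcal/mol for the oxazol-2-yl member and 7.4 kcal/mol for the 4-pyridyl member; the gap, 0.7 kcal/mol, is too close to call.

Between B3LYP/def2-SVP and B3LYP-D3(BJ)/def2-SVP the two barriers move by -7.4 kcal/mol (the oxazol-2-yl member) and -8.2 kcal/mol (the 4-pyridyl member); the gap, the 4-pyridyl member's barrier less the oxazol-2-yl member's, goes from +1.5 kcal/mol to +0.7 kcal/mol: a move of 0.8 kcal/mol.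

Over 438 counted pairs, made of 420 reactions of this class, a single barrier moves by a median of 7.5 kcal/mol, the gap of a pair by a median of 0.6 kcal/mol, signs left aside; eight of ten gaps stay within 1.2 kcal/mol; of the 279 pairs whose gap is called at B3LYP/def2-SVP, the order at B3LYP-D3(BJ)/def2-SVP is the same in 239, the reverse in 2 and too close to call in 38; this pair is one of those counted.

As for a further pair of this class, the estimate of the gap at B3LYP-D3(BJ)/def2-SVP is the gap at B3LYP/def2-SVP, to within 1.2 kcal/mol in eight cases of ten; a single barrier is another matter: its median move, 7.5 kcal/mol, is at least twice the gap's, 0.6 kcal/mol; what is counted is what the change of level does to a pair's gap, not the error of either level.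

For this pair the gap's move is 0.8 kcal/mol: within the 1.2 kcal/mol that covers eight cases of ten; the order of the two is called at B3LYP/def2-SVP and too close to call at B3LYP-D3(BJ)/def2-SVP.

How often such an estimate holds was counted on some computed cases of the class; for further cases it may hold less often.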